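How far have the two new bonds come at the top of this step, and how high is that top?

The step as drawn is `CO[C:2]([CH:6]=[CH2:9])=[CH2:8].C1CC1[C:3](C1CC1)=[S:7]>>CO[C:2]1=[CH:6][CH2:9][S:7][C:3](C2CC2)(C2CC2)[CH2:8]1`. As drawn, from left to right, this step is a hetero-Diels-Alder reaction of a diene with a thiocarbonyl compound. Partner A is `[CH2:9]=[CH:6][C:2](=[CH2:8])OC`, which bears C2, C6, C8 and C9, and partner B is `[S:7]=[C:3](C1CC1)C1CC1`, which bears C3 and S7.

Start with the labels. C2 carries a methoxy group and is bonded to both C6 and C8, and C8 and C9 are the two methylene ends of the chain. In partner B, C3 bears two cyclopropyl groups and a double bond to S7. Two bonds form, C8-C3 and C9-S7, and each joins a methylene end of partner A to one atom of partner B. C3-S7 drops to a single bond, as do C8-C2 and C6-C9, while C2-C6 rises to a double bond. The product is a six-membered ring holding one sulfur atom, with the methoxy group on a ring double bond and both cyclopropyl groups on one ring carbon.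

The drawings leave several questions open. Does the path pass through any intermediate? What do the new bonds measure at the saddle point? Which partner gives up electrons on the way there?

The path runs in one stage. The optimised structure has a single imaginary frequency of 359i cm-1 and 2.16 Å for C8-C3 and 2.58 Å for C9-S7 at the transition state. The path then arrives at C8-C3 measuring 1.55 Å at the product end of the path and C9-S7 measuring 1.86 Å.

How far has each bond come in its bonding? Charges are IAO charges and bond orders are Wiberg bond orders in the IAO basis, at B3LYP-D3(BJ)/def2-SVP. The two forming bonds are C8-C3 with a bond order of 0.42 at the transition state and C9-S7 with a bond order of 0.30. Measured against the whole change, C8-C3 stands at 43% of its change in bond order, and C9-S7 stands at 31% of its change in bond order. The calculation assigns this structure a synchronicity of 0.84 at the transition state. Of the bonds present from the start, the structure has C2-C6 with a bond order of 1.26 at the transition state and C3-S7 with a bond order of 1.38.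

Where between reactant and product does this structure lie? The two forming bonds have made 37% of their change in bond order on average, and the transition state is early.

Now the direction of electron flow. The frontier orbitals offer two pairings, and the gap from the HOMO of partner B to the LUMO of partner A at B3LYP-D3(BJ)/def2-SVP, 5.1 eV, is larger than the gap from the HOMO of partner A to the LUMO of partner B at B3LYP-D3(BJ)/def2-SVP, 4.3 eV. The charges give the direction: partner A has given up 0.19 e of charge at the transition state, and partner B has taken up 0.19 e of charge at the transition state.

How high, then, is the top, and where does the step end? Unless something else is named, barriers are counted from the separated molecules and given in free energy (low modes after Grimme, 1 atm), in the gas phase, at ωB97M-V/def2-TZVP//B3LYP-D3(BJ)/def2-SVP. The calculation places the saddle point at a barrier of 30.8 kcal/mol in free energy (low modes after Grimme, 1 atm) above the separated molecules at ωB97M-V/def2-TZVP//B3LYP-D3(BJ)/def2-SVP in the gas phase. The step ends with a -13.6 kcal/mol reaction energy in free energy (low modes after Grimme, 1 atm) between the separate, relaxed molecules of the two sides at ωB97M-V/def2-TZVP//B3LYP-D3(BJ)/def2-SVP in the gas phase.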